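Which bonds have to be made and broken, and between which atoms? You read them off the labels of this step: `[BH3-:7][NH3+:3].C/[N:9]=[CH:6]/C1CC1>>[BH2:7][NH2:3].C[NH:9][CH2:6]C1CC1`. The step drawn here, read from left to right, is a transfer of two hydrogens from an amine borane to an imine.

Two bonds form: H3-N9 and H7-C6. Two bonds break: H3-N3 and B7-H7. C6-N9, the double bond of the imine, drops to a single bond. What about B7-N3? It is drawn as a single bond on both sides of the arrow, so the drawing gives you no change to read there.

Now take the molecules one at a time. What does the amine borane look like? It has two heavy atoms, B7 and N3, joined to each other. B7 bears three hydrogens, H7 among them, and N3 bears three hydrogens, H3 among them. As drawn, B7 carries a formal negative charge and N3 a formal positive charge, and the molecule as a whole is neutral. Of the six hydrogens, you keep your eye on two; the other four stay where they are.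

And the imine? N9 bears a methyl group and is double-bonded to C6. C6 bears one hydrogen and a cyclopropyl group. That group is a three-membered ring of carbons, and it is drawn intact in the product.

Which end of the imine takes which hydrogen? N9 takes H3, the hydrogen from nitrogen, and C6 takes H7, the hydrogen from boron.

What comes out? One product is a neutral molecule in which B7 and N3 each bear two hydrogens and no formal charge. The other is an amine in which N9 bears the former H3, and C6 now bears two hydrogens.

Both barriers count from the separated molecules, at B3LYP-D3(BJ)/def2-SVP in the gas phase, with geometries and harmonic frequencies of that level; in this class two molecules meet at the saddle point. The energy that vibrations keep at absolute zero, the zero-point energy, differs between starting point and saddle point: that difference is added. In electronic energy 6.5 kcal/mol, with zero-point energy 4.8 kcal/mol: this reaction's correction comes to -1.7 kcal/mol. 49 reactions of the class are counted: their median correction is -1.3 kcal/mol, and four of five run from -1.9 kcal/mol to -0.8 kcal/mol. A margin of 0.6 kcal/mol around the electronic barrier less 1.3 kcal/mol took in at least four in five of these reactions: keep it for a further reaction. For this reaction the median correction gives 5.2 kcal/mol, the computed barrier 4.8 kcal/mol: a gap of 0.4 kcal/mol, inside the margin. With the geometries unchanged, a better level, ωB97M-V/def2-TZVP, gives this step an electronic barrier of 13.6 kcal/mol.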